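Which bonds have to be made and which undone, named by their atoms, in `FC(F)(F)[C:9]([CH:4]=[CH2:7])=[O:1].C1C[CH:2]=[CH:3]1>>FC(F)(F)[C:9]1=[CH:4][CH2:7][C@@H:3]2CC[C@@H:2]2[O:1]1`?

The step drawn here, read from left to right, is a hetero-Diels-Alder reaction of a heterodiene with an alkene.

C7-C3 forms and O1-C2 forms. These two new bonds tie the ends of the chain O1, C9, C4, C7 to the two alkene carbons.

What are the molecules on the left? The heterodiene is a vinyl ketone: O1 is the carbonyl oxygen, C9 the carbonyl carbon, C4 the inner vinyl carbon and C7 its terminal methylene. The alkene is cyclobutene, a ring of four carbons with C3-C2 as its double bond.

What is gone on the right? C9-O1 drops to a single bond, C7-C4 drops to a single bond and C3-C2 drops to a single bond. Each of these pairs stays connected and loses only its second bond. C4-C9 rises to a double bond.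

What stands at the reacting atoms? The trifluoromethyl group stands on C9. C3 and C2 carry one hydrogen each, and both are drawn as stereocentres on the right.

What is the molecule on the right? It is a single bicyclic molecule: a ring of six atoms, one of them oxygen, fused along C3-C2 to a ring of four carbons.

The level is B3LYP-D3(BJ)/def2-SVP in the gas phase, for geometries and harmonic frequencies too; both reaction energies are differences between the separate, relaxed molecules of the two sides, product side less reactant side; throughout this class two molecules become one; 298.15 K, every species an ideal gas at 1 atm.

This step has an electronic reaction energy of -41.2 kcal/mol; in free energy it stands at -22.4 kcal/mol: a correction of +18.8 kcal/mol.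

+14.8 kcal/mol is the entropy term by itself: two freely moving molecules have become one, which trades translation and rotation for vibration; the rest of the correction, +4.0 kcal/mol, is zero-point energy and thermal enthalpy.

Class aside, over 22,021 computed steps in which two molecules become one, none larger than 28 non-hydrogen atoms, the corrections have their median at +18.1 kcal/mol; +16.1 kcal/mol to +19.7 kcal/mol holds four in five; for a similar step of a class not counted here: add 18.1 kcal/mol to its electronic reaction energy; margin 2.0 kcal/mol. That margin comes from the classes counted, most of them cycloadditions, and does not hold for every class: many steps that join two molecules add only about 15 kcal/mol.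

In this class by itself 174 steps are counted: a median correction of +19.1 kcal/mol, with four in five from +18.3 kcal/mol to +19.8 kcal/mol; this step lies inside that range.

On a further step of the class the estimate of the reaction energy in free energy is its electronic reaction energy plus 19.1 kcal/mol, give or take 0.8 kcal/mol, that range's farthest reach from its median; it is the correction's spread that the margin measures: how accurate the reaction energy is at this level is another matter.

The coarser rule, worked on this step, gives -23.1 kcal/mol where the calculation has -22.4 kcal/mol: 0.7 kcal/mol apart, inside the coarser rule's margin of 2.0 kcal/mol.

The class's rule yields -41.2 kcal/mol plus 19.1 kcal/mol, that is -22.1 kcal/mol, and leaves 0.3 kcal/mol to the computed -22.4 kcal/mol: inside the class's margin of 0.8 kcal/mol; of the two the class's rule lands nearer.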